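`c1ccc([C:4]([CH:8]=[C:6]=[O:2])=[O:10])cc1.COC[CH:9]=[O:3]>>COC[C@H:9]1[O:10][C:4](c2ccccc2)=[CH:8][C:6](=[O:2])[O:3]1`

`c1ccc([C:4]([CH:8]=[C:6]=[O:2])=[O:10])cc1.C1CC1[CH:9]=[O:3]>>c1ccc([C:4]2=[CH:8][C:6](=[O:2])[O:3][C@H:9](C3CC3)[O:10]2)cc1`

The pair shown is made of two reactions of a single class: from left to right as drawn, a [4+2] cycloaddition of an alpha-oxoketene with a carbonyl compound to a 1,3-dioxin-4-one each time.

Both reactions start from the same alpha-oxoketene, `[O:2]=[C:6]=[CH:8][C:4](=[O:10])c1ccccc1`. In it, C4 carries the phenyl ring and a double bond to O10, and is joined through C8 to the ketene carbon C6, which has double bonds to C8 and O2. The other partner on the left-hand side is an aldehyde with C9 doubly bonded to O3: `COC[CH:9]=[O:3]` in the methoxymethyl member, `[O:3]=[CH:9]C1CC1` in the cyclopropyl member. The right-hand side of each reaction is one molecule, a six-membered ring with two oxygens in it and a third oxygen on a ring carbon. Going round that ring, the atoms are C9, O10, C4, C8, C6 and O3. Two bonds form in both members: O10-C9 and C6-O3. No link between two atoms is lost; what goes is three double bonds, as O10-C4, C8-C6 and C9-O3 each drops to a single bond. C4-C8 rises to a double bond. The one group that is changed stands on C9, an atom whose bonds change. On the left-hand side C9 is the aldehyde carbon bearing that group; on the right-hand side C9 bears it as the ring carbon between O10 and O3. In the methoxymethyl member a methylene joins C9 to the methoxy oxygen. In the cyclopropyl member one carbon of the three-membered ring is bonded to C9.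

Which member has the lower, that is the more negative, reaction energy is said only for differences above 1.0 kcal/mol; a reaction energy is, for both members, the difference between the separate, relaxed molecules of the two sides, left-hand side subtracted from right-hand side; the structures of reactants and products were optimised once, at B3LYP-D3(BJ)/def2-SVP, and both levels use them; neither the kind of energy nor the medium changes: each number is an electronic reaction energy in the gas phase.

The methoxymethyl member's reaction energy at M06-2X/def2-TZVP amounts to -35.2 kcal/mol, the cyclopropyl member's to -31.3 kcal/mol: the methoxymethyl member is lower in reaction energy by 3.9 kcal/mol.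

At ωB97M-V/def2-TZVP the methoxymethyl member shows a reaction energy of -33.2 kcal/mol, the cyclopropyl member one of -29.9 kcal/mol, so that the methoxymethyl member lies 3.3 kcal/mol lower.

The cyclopropyl member's reaction energy less the methoxymethyl member's equals the energy of an exchange on paper, in which the cyclopropyl member's reaction runs forwards and the methoxymethyl member's backwards.

From M06-2X/def2-TZVP to ωB97M-V/def2-TZVP, +2.0 kcal/mol is the shift of the methoxymethyl member's reaction energy and +1.4 kcal/mol that of the cyclopropyl member's; that takes the difference from +3.9 kcal/mol to +3.3 kcal/mol: a change of 0.6 kcal/mol.

Within the class (824 counted pairs from 468 reactions), one reaction energy shifts by 1.9 kcal/mol and a pair's difference by 0.3 kcal/mol (median sizes); in eight pairs out of ten the difference changes by 0.5 kcal/mol at most; for the 567 pairs that can be ranked at M06-2X/def2-TZVP, the ranking at ωB97M-V/def2-TZVP is the same in 527, reversed in none and too close to call in 40; this pair was itself counted.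

For one more pair from the class, take the difference at ωB97M-V/def2-TZVP to be its value at M06-2X/def2-TZVP: within 0.5 kcal/mol of that value eight times out of ten; the lower member stays the lower in 527 of 567 pairs that can be ranked; one reaction energy alone shifts by 1.9 kcal/mol in the median, at least double the 0.3 kcal/mol of a difference; the counts compare one setting with the other and give no verdict on either level.

The rule, applied to this pair, misses by 0.6 kcal/mol, outside the 0.5 kcal/mol allowed; the methoxymethyl member stays the lower member, at M06-2X/def2-TZVP and at ωB97M-V/def2-TZVP.

How often such an estimate holds was counted on some computed cases of the class; for further cases it may hold less often.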